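Which bonds have to be made and broken in `C[C:1]1=[C:11](c2ccc(Br)cc2)[CH2:10][CH:3]=[CH:7][CH2:5]1>>C[c:1]1[c:11](-c2ccc(Br)cc2)[cH:10][cH:3][cH:7][cH:5]1.[H][H]`?

One bond has to be made, H10-H5, and two have to be broken, H10-C10 and C5-H5. As drawn, from left to right, this step is a loss of dihydrogen from a cyclohexa-1,4-diene to an arene. The reactant is a ring of six carbons with two double bonds. One of them is C11-C1: C1 carries a methyl group and C11 a para-bromophenyl ring. The other is C7-C3, where each carbon carries one hydrogen. Two methylene carbons link these double bonds: C10 stands between C11 and C3, and C5 stands between C1 and C7. C10 and C5 lie across the ring from one another, and H10 comes from C10 and H5 from C5. H10 and H5 end up as dihydrogen. In the arene, C10 and C5 each carry one hydrogen. There, C10-C11, C10-C3, C1-C5 and C5-C7 gain double-bond character, and the drawn double bonds C11-C1 and C7-C3 become ring bonds of the arene.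

The structures are the gas-phase ones throughout, and a solvent model is laid on them in single-point calculations; one level serves throughout, B3LYP-D3(BJ)/def2-SVP, and the energies are electronic; every barrier is taken from the reactant at its lowest located minimum. This step's barrier is 44.8 kcal/mol in a conductor-like polarizable continuum model of acetonitrile and 45.0 kcal/mol in the SMD (solvation model based on density) continuum model of acetonitrile, a shift of +0.2 kcal/mol with the change of model. Looking at all 117 counted steps of this class, the shifts centre on a median of +0.3 kcal/mol, with eight of ten inside +0.2 kcal/mol to +0.3 kcal/mol; this step is one of the counted; it lies at the lower edge of that span. Should a further step of the class come up, the barrier in the SMD model of acetonitrile is estimated as the one in the conductor-like model of acetonitrile plus 0.3 kcal/mol; the margin on that is 0.1 kcal/mol (so far does the span reach from its median); the margin takes up the spread of the shift: how near a continuum model comes to a real solvent is another matter. This step's barrier by the rule is 44.8 kcal/mol plus 0.3 kcal/mol, which is 45.1 kcal/mol, beside 45.0 kcal/mol computed in the SMD model of acetonitrile, and that leaves 0.1 kcal/mol, inside the margin; had nothing been added, 0.2 kcal/mol would lie between the two.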